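`CC(=O)/[CH:7]=[N+:8](/C)[O-:5].CC(C)O[CH:3]=[CH2:9]`

What actually happens, bond by bond, when these two molecules combine into one ring?

Let us begin with the ring of five atoms in which the bonds change: C7, N8, O5, C9 and C3, going round the ring. Here is the reaction as drawn: `CC(=O)/[CH:7]=[N+:8](/C)[O-:5].CC(C)O[CH:3]=[CH2:9]>>CC(=O)[C@H:7]1[N:8](C)[O:5][CH2:9][C@@H:3]1OC(C)C`

The step drawn here, read from left to right, is a 1,3-dipolar cycloaddition of a nitrone to an alkene.

Take the molecule on the left of the drawing. C7 carries a hydrogen and the carbonyl group, and it is double-bonded to N8. N8 carries a methyl group and a formal positive charge, and O5 sits on N8 with a formal negative charge. In the other molecule, C3 carries the isopropoxy group and is double-bonded to C9, a methylene end. Reading across to the right side of the arrow, C7 is joined to C3 and O5 to C9, so a ring closes. Two bonds form, C7-C3 and O5-C9; C7-N8 and C3-C9 each drop to a single bond. The formal charges are gone on the right side. The path we follow runs through an endo transition state, with the carbonyl group on C7 s-trans.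

What we want to learn on the walk is where the transition state lies and how the two new bonds relate to each other in time.

The setting, unless another is named: electronic energy, B3LYP-D3(BJ)/def2-SVP, the gas phase, with a barrier measured from the complex of the two partners. The bond orders are of Wiberg's kind, in the IAO basis.

Look at the pairs C7 and C3, and O5 and C9, at a point on the climb. 27% of the way along the stretch of the path in which the bonds change, the electronic energy at B3LYP-D3(BJ)/def2-SVP in the gas phase lies 13.9 kcal/mol above the complex of the two partners; C7-C3 measures 2.43 Å (bond order 0.14), O5-C9 measures 2.25 Å (0.17).

Where does the transition state lie on this path? 51% of the stretch of the path in which the bonds change lies before the transition state. The saddle point carries a barrier that comes to 19.4 kcal/mol in electronic energy above the complex of the two partners at B3LYP-D3(BJ)/def2-SVP in the gas phase. Beside it stands a barrier that comes to 21.7 kcal/mol in electronic energy above the complex of the two partners at ωB97M-V/def2-TZVP//B3LYP-D3(BJ)/def2-SVP in the gas phase.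

How far have the two new bonds come at that saddle point? The two forming bonds have made 43% of their change in bond order at the transition state, on average: by that measure (under 40% early, over 60% late) it is central; where it lies on the way, in per cent of the stretch, is another measure.

Do C7-C3 and O5-C9 change together, or one after the other? Along the path O5-C9 and C7-C3 change together. Then take each bond on its own. O5-C9 has made half of its change by 55% of the stretch of the path in which the bonds change, and C7-C3 has made half of its change by 58% of that stretch. Along the path the bonds change in one stage.

Turn once more to C7-C3 and O5-C9. 100% of the way along the stretch of the path in which the bonds change, the electronic energy at B3LYP-D3(BJ)/def2-SVP in the gas phase lies 10.2 kcal/mol below the complex of the two partners; C7-C3 measures 1.65 Å (bond order 0.89), O5-C9 measures 1.52 Å (0.91).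

Note that the path goes on beyond the point at 100% of that stretch: the energy there is still 6.3 kcal/mol above the minimum at the product end of the path. Overall the step has a reaction energy that comes to -16.5 kcal/mol in electronic energy between the minima at the two ends of the path at B3LYP-D3(BJ)/def2-SVP in the gas phase.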